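Faced with `[N-:2]=[N+:7]=[O:8].COc1cccc([C:4]#[CH:9])c1>>COc1cccc(-[c:4]2[o:8][n:7][n:2][cH:9]2)c1`, the forecaster thought straight away of a poor dipole. As drawn, from left to right, this step is a 1,3-dipolar cycloaddition of nitrous oxide to an alkyne. Partner A is `[N-:2]=[N+:7]=[O:8]`, which bears N2, N7 and O8, and partner B is `[CH:9]#[C:4]c1cccc(OC)c1`, which bears C4 and C9.

Read the drawing atom by atom. O8 is one end of the chain in partner A and N2 is the other end, with N7 between them. C4 is the alkyne carbon that carries the benzene ring, which has a methoxy group meta to the alkyne, and C9 is the terminal alkyne carbon with its hydrogen. The new bond O8-C4 forms at one end and the new bond N2-C9 forms at the other, and a five-membered ring closes that holds O8, N7, N2, C9 and C4.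

The forecaster reasoned that partner A was very stable on its own and that its orbitals were low-lying and contracted. The forecaster argued that the new ring would contain a weak nitrogen-oxygen single bond and would give back little stabilization on the way down. It reasoned that a large price would have to be paid to bend the dipole and to break up the pi system of the alkyne. The forecaster concluded that the barrier should be high.

Turning to the two ends, the forecaster thought the aryl group should polarize the triple bond and leave C9 as the more electron-poor carbon, which is probably mistaken, since the terminal carbon of such an alkyne is usually the more electron-rich one. It reasoned that N2 should be the more nucleophilic end of the dipole and that O8 should be the electrophilic end, which is probably also mistaken, since in nitrous oxide those roles are usually the other way round. The forecaster concluded that N2-C9 should lead, with the nitrogen-carbon contact shorter and more developed and the oxygen-carbon contact longer and looser. The forecaster guessed a length for each of these contacts. With a high barrier in mind, the forecaster judged that the transition state should stand neither near the reactants nor near the product. The forecaster pictured a central transition state, with substantial but incomplete bond formation.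

Now to the calculation. The level is ωB97M-V/def2-TZVP//B3LYP-D3(BJ)/def2-SVP in the gas phase, the energies are given in enthalpy and a barrier is counted from the separated molecules, unless something else is named. The path has a single stage. A first figure for the climb is a 22.8 kcal/mol barrier at B3LYP-D3(BJ)/def2-SVP in the gas phase, in electronic energy, above the separated molecules. That climb can be split between the two partners. The 29.3 kcal/mol of electronic energy to distort partner A, the 9.4 kcal/mol of electronic energy to distort partner B and the electronic interaction energy of -15.9 kcal/mol between them add up to the barrier of 22.8 kcal/mol in electronic energy above the separated molecules at B3LYP-D3(BJ)/def2-SVP in the gas phase. The electronic distortion energy of partner B at B3LYP-D3(BJ)/def2-SVP in the gas phase, 9.4 kcal/mol, is smaller than that of partner A, 29.3 kcal/mol. Next comes a 28.6 kcal/mol barrier at ωB97M-V/def2-TZVP//B3LYP-D3(BJ)/def2-SVP in the gas phase, in enthalpy, above the separated molecules. The blind forecast of 30.0 kcal/mol for the barrier in enthalpy above the separated molecules at ωB97M-V/def2-TZVP//B3LYP-D3(BJ)/def2-SVP in the gas phase came out 1.4 kcal/mol too high, which counts as a hit. The whole step, from one side of the arrow to the other, comes with a -44.4 kcal/mol reaction energy at ωB97M-V/def2-TZVP//B3LYP-D3(BJ)/def2-SVP in the gas phase, in enthalpy, between the separate, relaxed molecules of the two sides.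

Turn to the oxygen end of the forming ring. The optimised structure has an O8-C4 distance of 2.23 Å at the transition state. The forecast of 2.40 Å for O8-C4 came out 0.17 Å too long. At the nitrogen end stands an N2-C9 distance of 1.99 Å. The forecast of 2.15 Å for N2-C9 came out 0.16 Å too long. For scale, the finished ring shows an O8-C4 distance of 1.34 Å at the product end of the path and an N2-C9 distance of 1.37 Å.

A chemist wants bond orders beside those distances. Charges are IAO charges and bond orders are Wiberg bond orders in the IAO basis, at B3LYP-D3(BJ)/def2-SVP. The two new bonds carry a bond order of 0.24 for O8-C4 at the transition state and a bond order of 0.40 for N2-C9. Around the ring of reacting atoms stand a bond order of 1.43 for O8-N7, a bond order of 2.11 for N7-N2 and a bond order of 2.42 for C4-C9. O8-C4 has made 21% of its change in bond order, and N2-C9 has made 31% of its change in bond order. On average the two forming bonds stand at 26% of their change in bond order, with a synchronicity of 0.79 at the transition state.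

That brings up where on the path the transition state sits. The blind forecast that the transition state would be central does not hold: this is an early transition state.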